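How high is the barrier for this step? Here is the drawing, straight from my notes: `[Pd+:5]([c:1]1cn2c(nc(c2C(N(C)Cc2ccc(cc2)-c2ccccc2)=O)CC)cc1)(<-[OH:3][B-:4]([c:6]1ccc(F)cc1)(O)O)<-[P:2](C(C)(C)C)(C)C(C)(C)C>>[Pd:5](<-[P:2](C(C)(C)C)(C)C(C)(C)C)([c:6]1ccc(cc1)F)([c:1]1cn2c(nc(c2C(N(C)Cc2ccc(-c3ccccc3)cc2)=O)CC)cc1)<-[OH:3][B:4](O)O`. Pd5 holds the carbon C1 of a fused heteroaryl ring system, the phosphorus P2 and the oxygen O3 of a borate. The five-membered ring of that fused system carries an ethyl group and an amide, whose nitrogen holds a methyl group and a biphenylmethyl group. B4 holds O3, two further hydroxy groups and the fluorophenyl ring through C6. P2 belongs to di-tert-butylmethylphosphine. The step is an aryl transfer from boron to palladium (a transmetalation). Pd5-C6 forms and C6-B4 breaks. This is one step of the cycle, from a complex treated as formed. C6 already touches Pd5 at the start, though the drawing shows no bond between the two. The source of structures and energies is a neural network potential, OrbMol v2.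

The forecaster, with only the drawing, saw a zwitterion, a cationic metal holding an anionic borate, and judged the start already pre-organised, with the ipso carbon waiting in the open site across from the phosphine. It reckoned that only a small motion was needed, the aryl ring tilting until its carbon orbital turned from boron towards palladium. The ring through Pd5, O3, B4 and C6 added strain and the phosphine opposite weakened the hold at that site, yet the electrophilic metal and the electron-rich borate carbon looked ready to pair, and the fluorine counted as a mild perturbation, which left the barrier looking modest. It thought the step clearly downhill, as charge separation collapsed in the gas phase, a strong metal-aryl bond formed and boron relaxed to neutral trigonal boric acid. Against that it weighed the two aryl groups now sitting side by side, the phosphine facing an aryl, and O3 left as a weak donor. It placed the saddle point early to central, with C6 already well in towards palladium and the boron-carbon bond only partly stretched.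

Now the calculation. Counting starts at the starting form, in gas-phase electronic energy. The path runs through a saddle point 11.3 kcal/mol above the start. The path began from one initial conformer. On the barrier the forecaster named 9.0 kcal/mol, which is 2.3 kcal/mol too low. Counted from the start, the final form is 6.8 kcal/mol lower, which leaves a return barrier of 18.1 kcal/mol. On the end minus the start the forecaster gave -14.0 kcal/mol, which is 7.2 kcal/mol too low.

On to the geometry. Pd5-C6 goes from 2.33 Å at the start to 2.15 Å in the transition state and to 2.04 Å at the end. The guess for the forming bond at the saddle point, 2.22 Å, ended up 0.07 Å too long. C6-B4 is 1.65 Å at the start and 1.97 Å at the saddle. On the breaking bond at the transition state the forecaster gave 1.85 Å, which is 0.12 Å too short. At the saddle point C6 stands opposite P2, and O3 opposite C1. Pd5-O3 is 2.13 Å at the start and 2.14 Å in the transition structure, and Pd5-P2 runs from 2.27 Å at the start to 2.33 Å in the transition structure and to 2.40 Å at the end. Pd5-C1 keeps the value 1.99 Å from start to end. The total of the angles between the oxygens at B4 goes from 330° at the start to 340° at the transition state and to 360° at the end. The potential imitates ωB97M-V in def2-TZVPD.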